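We begin at the reactant end of the path and write the whole step on the board: `C1CC1[N+:5](=[CH2:2])[O-:3].CN(C)C(=O)[C:4]#[CH:6]>>CN(C)C(=O)[C:4]1=[CH:6][CH2:2][N:5](C2CC2)[O:3]1`. As drawn, from left to right, this step is a 1,3-dipolar cycloaddition of a nitrone to an alkyne.

Let us read the left side slowly. In the first molecule, C2 is a methylene carbon double-bonded to N5. N5 carries the cyclopropyl ring and a formal positive charge, and O3, attached to N5, carries a formal negative charge. In the second molecule, C4 and C6 share a triple bond. The dimethylamide group stands on C4, and C6 bears a hydrogen.

Now the right side. Two bonds form, C2-C6 and O3-C4. The methylene carbon C2 is joined to the hydrogen-bearing carbon C6, and O3 is joined to C4, the carbon with the dimethylamide group. The product as drawn holds a five-membered ring of C2, N5, O3, C4 and C6. C2-N5 drops to a single bond, and C6-C4 goes from a triple bond to a double bond. The cyclopropyl ring stays on N5, the dimethylamide group stays on C4, and C6 keeps its hydrogen.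

The drawing leaves open how high the path climbs and in what sequence the bonds change, and we take these matters one at a time as we walk along. By bond order is meant the Wiberg bond order in the IAO basis. For the heights along the way, unless the sentence names something else, read every energy as electronic energy at B3LYP-D3(BJ)/def2-SVP in the gas phase and every barrier as measured from the complex of the two partners.

We look at the two pairs of atoms that must bond, C2 with C6 and O3 with C4. 25% of the way along the stretch of the path in which the bonds change, the electronic energy at B3LYP-D3(BJ)/def2-SVP in the gas phase lies 10.7 kcal/mol above the complex of the two partners; C2-C6 measures 2.22 Å (bond order 0.26), O3-C4 measures 2.38 Å (0.15).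

Where does the transition state lie? The transition state is reached at 36% of the stretch of the path in which the bonds change.

How high is that saddle point? The climb comes out as a barrier of 12.1 kcal/mol at B3LYP-D3(BJ)/def2-SVP in the gas phase, in electronic energy, above the complex of the two partners. Beside it stands a barrier of 16.4 kcal/mol at ωB97M-V/def2-TZVP//B3LYP-D3(BJ)/def2-SVP in the gas phase, in electronic energy, above the complex of the two partners.

How far have the two forming bonds come at the saddle point? The two forming bonds have made 32% of their change in bond order at the transition state, on average: by that measure (under 40% early, over 60% late) it is early; where it lies on the way, in per cent of the stretch, is another measure.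

Do C2-C6 and O3-C4 change together or one after the other? Along the path C2-C6 changes before O3-C4. For the place of each bond on the stretch, C2-C6 is half changed at 40% of the stretch of the path in which the bonds change, and O3-C4 is half changed at 66% of that stretch. The path runs in one stage.

We walk on and look once more at C2 with C6 and at O3 with C4. 97% of the way along the stretch of the path in which the bonds change, the electronic energy at B3LYP-D3(BJ)/def2-SVP in the gas phase lies 26.9 kcal/mol below the complex of the two partners; C2-C6 measures 1.54 Å (bond order 0.98), O3-C4 measures 1.50 Å (0.92).

From the point at 97% of that stretch the energy has 10.6 kcal/mol yet to fall to the minimum at the product end of the path. The calculation gives a -37.5 kcal/mol reaction energy at B3LYP-D3(BJ)/def2-SVP in the gas phase, in electronic energy, between the minima at the two ends of the path.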